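What sits on and around the reacting atoms? In the reactant `[H]/N=[C:3](\[NH2:5])[CH:4](N)N`, C3 is the carbon of an amidine group: it has a double bond to an imine nitrogen, a single bond to the amino nitrogen N5, and a single bond to C4. N5 bears H5. C4 bears one hydrogen and two amino groups.

Which bonds have to change? The products are `N[CH2:4]N` and `N=[C:3]=[NH:5]`. C4-C3 breaks, N5-H5 breaks, and C4-H5 forms. In the product C4 has a second hydrogen, and C3 stands between two nitrogen atoms with a double bond to each. The four atoms C4, C3, N5 and H5 make up a ring of four at the saddle point.

What would one expect from the drawn structures alone? The forecaster reasoned that a hydrogen handed over within a ring of four atoms is poorly aligned with both of its partners. It reasoned that C4 has no lone pair with which to receive the hydrogen, so the barrier should be high. The forecaster thought that the two amino groups on C4 would steady whatever cationic or radical character builds up there as the bond to C3 weakens. It reasoned that the cumulene product is a stable fragment, so the barrier should stop short of the extreme. For the geometry, the forecaster pictured the carbon-carbon bond as stretched toward cleavage while the new bond from C4 to the hydrogen would still be long. The forecaster concluded that the carbon-carbon cleavage would be the further advanced of these two changes.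

How long are the three bonds at the saddle point? The calculation gives lengths of 1.44 Å for C4-H5 and 1.28 Å for N5-H5 and 2.12 Å for C4-C3 at the transition state. On the new bond to hydrogen: the forecast of 1.45 Å for C4-H5 came out 0.01 Å too long, which counts as a hit. On the breaking carbon-carbon bond: the forecast of 2.15 Å for C4-C3 came out 0.03 Å too long, which counts as a hit.

How far has each bond come? A word on the quantities used: the charges are IAO charges and the bond orders are of Wiberg's kind, in the IAO basis, at B3LYP-D3(BJ)/def2-SVP on the data set's geometries. In these terms C4-C3 has made 62% of its change in bond order at the transition state, and C4-H5 has made 32% of its change in bond order. On these two bonds: the blind forecast that C4-C3 would be further along than C4-H5 at the transition state holds: at the transition state, C4-H5 is less advanced than C4-C3. For the bond from nitrogen to hydrogen, N5-H5 has made 55% of its change in bond order at the transition state. For the fourth bond of the ring the calculation gives a bond order of 1.54 for C3-N5.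

Where does the saddle point stand between the two sides? On average, the three forming and breaking bonds have made 50% of their change in bond order on average, and the transition state is central.

How is the charge spread over the ring of four? The calculation gives -0.10 e on C4 at the transition state and 0.30 e on H5. On the other two ring atoms it gives 0.33 e on C3 and -0.52 e on N5.

How high is the barrier? A convention comes before the energies: what follows is electronic energy at B3LYP-D3/TZVP in the gas phase wherever nothing else is named, with each barrier counted from the reactant as the data set optimised it on its own. The RGD1 data set gives the energies, at B3LYP-D3/TZVP; ours, on the set's geometries, are the bond orders and charges, at B3LYP-D3(BJ)/def2-SVP; the set assigned the saddle point to this reaction with a trained classifier, and it reports no path followed from it at a DFT level. For the fragmentation the calculation gives a 95.2 kcal/mol barrier in electronic energy at B3LYP-D3/TZVP in the gas phase (above the reactant as the data set optimised it on its own). On the height of the barrier: the blind forecast of 60.0 kcal/mol for the barrier in electronic energy at B3LYP-D3/TZVP in the gas phase (above the reactant as the data set optimised it on its own) came out 35.2 kcal/mol too low.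

How do the two sides compare? The calculation gives a reaction energy of 20.3 kcal/mol in electronic energy at B3LYP-D3/TZVP in the gas phase (between the molecules of the two sides, each as the data set optimised it on its own). For the way back, the addition of the two products to each other, it gives a reverse barrier in electronic energy at B3LYP-D3/TZVP in the gas phase (above the separate products, each as the data set optimised it on its own) that comes to 74.9 kcal/mol.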